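The question is which bonds have to be made and broken in `[C-:4]#[O+:2].N[N:6](N)[CH:8]=O>>N[N:6](N)[C:4](=[O:2])[CH:8]=O`, and how high the barrier of this step stands. A carbon-carbon bond forms, a carbon-nitrogen bond forms, a carbon-nitrogen bond breaks and a carbon-oxygen triple bond becomes a double bond: this step and the other members of its class, steps that start from two molecules, taken from a public data set and computed anew, share this pattern of bonds. Membership goes by the changing bonds and by which of them share an atom, not by what else the molecules bear; the largest member has 10 non-hydrogen atoms.

Two bonds have to be made, C4-C8 and N6-C4, and one has to be broken, N6-C8, while C4-O2 goes from a triple bond to a double bond. One reactant, `[C-:4]#[O+:2]`, is carbon monoxide: a molecule of two atoms, with a formal negative charge on C4 and a formal positive charge on O2. The other reactant, `N[N:6](N)[CH:8]=O`, is a formamide. Its carbonyl carbon C8 bears one hydrogen and a doubly bonded oxygen, and its nitrogen N6 bears two amino groups beside C8. C4 is the atom that takes up both new bonds, and N6 and C8 are the two atoms that part from each other. At the saddle point the three atoms N6, C4 and C8 form a three-membered ring, and O2 lies outside it. What is new in the product, `N[N:6](N)[C:4](=[O:2])[CH:8]=O`, is a pair of carbonyl groups side by side: C4 now bears N6, C8 and the doubly bonded O2, with no formal charge left on C4 or O2, and C8 is bonded to C4 in place of N6.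

The two barriers told here count from the separated molecules; in this class two molecules meet at the saddle point; all at B3LYP-D3(BJ)/def2-SVP, geometries and harmonic frequencies too, as ideal gases at 298.15 K and 1 atm each. Zero-point energy, thermal enthalpy and entropy all change on the way up; the first two changes, and minus the temperature times the third, make the electronic barrier a free energy of activation. The electronic barrier of this step, 50.2 kcal/mol, becomes 61.7 kcal/mol in free energy: the correction amounts to +11.5 kcal/mol. +11.8 kcal/mol is the entropy term by itself: where two molecules moved and turned freely, one unit does so at the saddle point, and the rest has become vibration. 66 steps of the class are counted: their median correction is +10.5 kcal/mol, and four of five run from +9.5 kcal/mol to +11.4 kcal/mol; this step's correction lies over that range. For a further step of the class: its electronic barrier plus 10.5 kcal/mol, margin 1.0 kcal/mol: enough in at least four of five counted steps. 50.2 kcal/mol plus 10.5 kcal/mol makes 60.7 kcal/mol; computed: 61.7 kcal/mol; the gap, 1.0 kcal/mol, lies inside the margin; the margin is the longer of that range's two sides from the median, so a step beyond the end nearer the median can still lie inside it. On the same geometries the more reliable ωB97M-V/def2-TZVP gives this step an electronic barrier of 57.6 kcal/mol.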